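How far has this ring rebuilding come when the system stands at its saddle point? I start with the drawing: `C[Si](C)(C)[c:5]1nc[cH:7][n:4][n:8]1.Br[C:6]#[CH:2]>>C[Si](C)(C)[c:5]1nc[cH:7][c:6](Br)[cH:2]1.[N:4]#[N:8]`. Partner A is `C[Si](C)(C)[c:5]1nc[cH:7][n:4][n:8]1`, which bears N4, C5, C7 and N8, and partner B is `[CH:2]#[C:6]Br`, which bears C2 and C6. Partner A is a six-membered ring with three nitrogens. N4 and N8 are neighbours. C5 carries the trimethylsilyl group, and C7 carries a hydrogen. Partner B carries bromine on C6 and hydrogen on C2. I list the changes now. Two bonds must form: C5-C2 and C7-C6. Two bonds must break: C5-N8 and N4-C7. N4 and N8 leave as dinitrogen, and the new ring holds the silyl group and the bromine. As drawn, from left to right, this step is a Diels-Alder reaction of a triazine or pyridazine with an alkyne in which dinitrogen leaves in the same kinetic step. From the saddle point the path followed at this level leads down to the aromatic ring and dinitrogen and passes the bicyclic adduct's geometry without stopping at a minimum.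

I have four open questions. Do the two new bonds grow at one pace? Do the two old ring bonds give way at one pace? Which partner gives electrons? What does the climb cost?

I go to the saddle point, which has a single imaginary frequency of 478i cm-1. The optimised structure has lengths of 2.21 Å for C5-C2 and 2.20 Å for C7-C6 and 1.39 Å for C5-N8 and 1.38 Å for N4-C7 at the transition state. Lengths are one measure. I want a second. By bond order is meant the Wiberg bond order in the IAO basis, by charge the IAO charge, at B3LYP-D3(BJ)/def2-SVP. The new bonds stand at a C5-C2 bond order of 0.32 at the transition state and a C7-C6 bond order of 0.33. At the transition state, C5-C2 and C7-C6 are about equally far along. The old ring bonds stand at a C5-N8 bond order of 1.22 at the transition state and an N4-C7 bond order of 1.27. C5-N8 and N4-C7 are about equally far along at the transition state. The four forming and breaking bonds have made 19% of their change in bond order on average at the transition state. The transition state is early.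

I take the sequence next. The path runs in two stages through a single transition state, with no minimum between them. Along the path C7-C6 and C5-C2 change together, and along the path C5-N8 and N4-C7 change together. As for the two kinds of bond, along the path C5-C2 changes before C5-N8, and along the path N4-C7 lags behind C7-C6.

Now the electrons. Which partner gives them? On the orbital side, the gap from the HOMO of partner B to the LUMO of partner A at B3LYP-D3(BJ)/def2-SVP, 5.4 eV, is smaller than the gap from the HOMO of partner A to the LUMO of partner B at B3LYP-D3(BJ)/def2-SVP, 6.4 eV. The two partners carry a net charge of 0.00 e on partner A at the transition state and a net charge of 0.00 e on partner B at the transition state.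

Now the cost. The level is ωB97M-V/def2-TZVP//B3LYP-D3(BJ)/def2-SVP in the gas phase, the energies are given in electronic energy and a barrier is counted from the separated molecules, unless something else is named. Bending each partner comes next, and the electronic distortion energy of partner A at B3LYP-D3(BJ)/def2-SVP in the gas phase, 18.5 kcal/mol, is larger than that of partner B, 14.7 kcal/mol. Against that bending stands an electronic interaction energy of -14.2 kcal/mol between the two distorted partners at the transition state at B3LYP-D3(BJ)/def2-SVP in the gas phase. For the step I get a barrier of 23.3 kcal/mol above the separated molecules, in electronic energy at ωB97M-V/def2-TZVP//B3LYP-D3(BJ)/def2-SVP in the gas phase. I finish with a reaction energy that comes to -108.7 kcal/mol between the separate, relaxed molecules of the two sides, in electronic energy at ωB97M-V/def2-TZVP//B3LYP-D3(BJ)/def2-SVP in the gas phase.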